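`C[C:5](=[CH2:2])[N-:9][N+:8]#[C:7]c1cccc(F)c1>>C[C:5]1=[N:9][N:8]=[C:7](c2cccc(F)c2)[CH2:2]1`

`C[C:5](=[CH2:2])[N-:9][N+:8]#[C:7]c1ccoc1>>C[C:5]1=[N:9][N:8]=[C:7](c2ccoc2)[CH2:2]1`

The two reactions drawn here belong to one class: read from left to right, each is a 1,5-electrocyclisation of an N-vinyl nitrile imine.

The single change between the two structures is the group on C7: the 3-fluorophenyl member carries a benzene ring with fluorine meta to the ring carbon bonded to C7, and the 3-furyl member carries a furan ring bonded to C7 through a ring carbon that has no bond to the oxygen. Everything else is the same in both reactants. C5 bears a methyl group, is doubly bonded to the terminal methylene carbon C2 and is singly bonded to N9. N9 carries the formal negative charge and N8 the formal positive charge, and N8 is triply bonded to C7. In both reactions C7-C2 forms, and no bond breaks as drawn. C5-C2 drops to a single bond, N9-C5 rises to a double bond, and C7-N8 drops to a double bond. The changed group thus stands directly on an atom that gains a bond. Each product is a neutral molecule with a five-membered ring holding two adjacent nitrogen atoms. Its ring runs through C2, C5, N9, N8 and C7, with C2 as a methylene group.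

A gap is called only where it is larger than 1.0 kcal/mol; a barrier means, for both members, the height above the reactant at its lowest located minimum; electronic energy and the level B3LYP-D3(BJ)/def2-SVP apply to every barrier here; each structure is the one optimised in the gas phase, with the solvent model added by a single-point calculation.

The 3-fluorophenyl member comes to a barrier of 17.2 kcal/mol in the gas phase, the 3-furyl member to one of 16.3 kcal/mol; with 0.9 kcal/mol between the two, the barriers are too close to call.

In a conductor-like polarizable continuum model of acetonitrile the calculation gives 16.6 kcal/mol for the 3-fluorophenyl member and 14.9 kcal/mol for the 3-furyl member, a gap of 1.7 kcal/mol with the 3-furyl member as the lower.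

From the gas phase to the conductor-like model of acetonitrile the 3-fluorophenyl member's barrier moves by -0.6 kcal/mol and the 3-furyl member's by -1.4 kcal/mol; the gap between the two, counted as the 3-furyl member's barrier less the 3-fluorophenyl member's, changes from -0.9 kcal/mol to -1.7 kcal/mol, by 0.8 kcal/mol.

For the 86 pairs counted in this class, which 59 reactions make up, a gap moves by 0.4 kcal/mol in the median where a barrier moves by 0.5 kcal/mol (sizes alone), and by 0.7 kcal/mol or less in eight pairs of ten; among the 41 pairs with a called gap in the gas phase the order is the same in the conductor-like model of acetonitrile for 29, the other way round for none and too close to call for 12; this pair is among those counted.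

For a further pair of this class, the gap in the conductor-like model of acetonitrile is estimated as the gap in the gas phase, plus or minus 0.7 kcal/mol in eight cases of ten; the barriers themselves move somewhat further: 0.5 kcal/mol in the median against 0.4 kcal/mol, less than twice as far; none of these numbers says how accurate the continuum model is.

With 0.8 kcal/mol, the move of this pair's gap lies beyond the allowance of 0.7 kcal/mol; too close to call in the gas phase, the pair's order is called in the conductor-like model of acetonitrile: the 3-furyl member has the lower barrier.

How often such an estimate holds was counted on some computed cases of the class; for further cases it may hold less often.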